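`F/[CH:8]=[CH:3]/[CH:9]=[CH2:5].N#Cc1cccc([CH:4]=[O:7])c1`

Student: What happens to the ring closure between a fluorinated diene and an aldehyde when the group on C4 goes from 3-cyanophenyl to 1,3-dioxolan-2-yl?

Tutor: Start with what both reactions share. The diene is the same molecule in each, `F/[CH:8]=[CH:3]/[CH:9]=[CH2:5]`, with fluorine on C8 and a methylene end at C5. Each aldehyde offers the same pair of reacting atoms, C4 and O7. Drawn for the 3-cyanophenyl member, the reaction is `F/[CH:8]=[CH:3]/[CH:9]=[CH2:5].N#Cc1cccc([CH:4]=[O:7])c1>>N#Cc1cccc([C@H:4]2[CH2:5][CH:9]=[CH:3][C@H:8](F)[O:7]2)c1`. Two bonds form, C5-C4 and C8-O7, and the product is a six-membered ring holding O7, C4, C5, C9, C3 and C8. Inside that ring C9-C3 rises to a double bond, while C5-C9 and C3-C8 drop to single bonds, and C4-O7 drops to a single bond as well.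

Now the one change. The aldehyde of the other member is `C1COC([CH:4]=[O:7])O1`, and its 1,3-dioxolan-2-yl group stands on C4 in the place of 3-cyanophenyl. The varied group sits directly on an atom that forms a new bond. Two things are open. How high is the barrier in each member? And what happens at the transition state, at the bond on C4 and at the bond on the other end of the diene?

For the energies, the setting, unless another is named: electronic energy, ωB97M-V/def2-TZVP//B3LYP-D3(BJ)/def2-SVP, the gas phase, with a barrier measured from the separated molecules. The members are compared by their exo transition states, and the endo ones are left out. In the calculation, from the 3-cyanophenyl member to the 1,3-dioxolan-2-yl member the barrier in electronic energy above the separated molecules at ωB97M-V/def2-TZVP//B3LYP-D3(BJ)/def2-SVP in the gas phase goes down by 6.5 kcal/mol, from 22.6 kcal/mol to 16.1 kcal/mol.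

For the transition states, the charges are IAO charges and the bond orders are of Wiberg's kind, in the IAO basis, at B3LYP-D3(BJ)/def2-SVP. The transition state is early in both members. The varied group stands on C4. The bond to ask about next is C5-C4. The calculation has a C5-C4 distance of 2.11 Å at the transition state of the 3-cyanophenyl member, and beside it a C5-C4 distance of 2.08 Å at the transition state of the 1,3-dioxolan-2-yl member.

Then comes C8-O7, the bond between the fluorine-bearing end of the diene and the aldehyde oxygen. How do the two members compare there? C8-O7 at the transition state of the 3-cyanophenyl member, 1.97 Å, is shorter than that bond at the transition state of the 1,3-dioxolan-2-yl member, 2.06 Å.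

What about the charges on the four atoms of those two new bonds? The two members are about the same in the charge on C5, the charge on C8, the charge on C4 and the charge on O7, all at the transition state.

Where does the step end in each member? The reaction energy in electronic energy between the separate, relaxed molecules of the two sides at ωB97M-V/def2-TZVP//B3LYP-D3(BJ)/def2-SVP in the gas phase for the 3-cyanophenyl member, -34.2 kcal/mol, is higher than that for the 1,3-dioxolan-2-yl member, -41.2 kcal/mol.

Does the barrier go along with the C8-O7 distance at the transition state?

In this pair the lower barrier in electronic energy above the separated molecules at ωB97M-V/def2-TZVP//B3LYP-D3(BJ)/def2-SVP in the gas phase goes with the longer C8-O7 distance at the transition state.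

One further pair of barriers comes from the method behind the geometries. The barrier in electronic energy above the separated molecules at B3LYP-D3(BJ)/def2-SVP in the gas phase for the 1,3-dioxolan-2-yl member, 9.7 kcal/mol, is lower than that for the 3-cyanophenyl member, 17.7 kcal/mol.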